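`C[N+:8]([C-:3](c1ccccc1F)[CH:1]=[CH2:9])=[CH2:5]>>C[N:8]1[C:3](c2ccccc2F)=[CH:1][CH2:9][CH2:5]1`

`C[N+:8]([C-:3](C1CCCC1)[CH:1]=[CH2:9])=[CH2:5]>>C[N:8]1[C:3](C2CCCC2)=[CH:1][CH2:9][CH2:5]1`

Each of the two reactions drawn here, read from left to right, is a 1,5-electrocyclisation of a C-vinyl azomethine ylide.

The core stays the same in both: a chain of five atoms, C9, C1, C3, N8 and C5, with a methyl group on N8. As drawn, C5 is a methylene end double-bonded to N8, which carries the positive charge; C3 carries the negative charge; and C1 and C9 make up a vinyl group on C3. The two chain ends, C5 and C9, join in both reactions: C5-C9 is the new bond, and no bond breaks as drawn. N8-C5 drops to a single bond, C1-C9 drops to a single bond, and C3-C1 rises to a double bond. The formal charges are gone in the product. The one change is the group on C3: a benzene ring with fluorine next to its point of attachment in the 2-fluorophenyl member, a saturated ring of five carbons in the cyclopentyl member. C3 is neither end of the new bond; it sits between N8 and C1, each one atom from an end. Each product is a ring of five atoms, four carbons and one nitrogen, with one double bond in the ring and the changed group on the carbon of that double bond that is bonded to nitrogen.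

The level and the medium stay the same throughout: B3LYP-D3(BJ)/def2-SVP, in the gas phase; no structure is optimised anew for the other kind of energy: geometries and harmonic frequencies are those of B3LYP-D3(BJ)/def2-SVP; for either member a barrier is the height above the reactant at its lowest located minimum; two barriers that lie 1.0 kcal/mol or less apart count as too close to call; for the free energies every molecule counts as an ideal gas at 1 atm and 298.15 K.

In electronic energy the calculation gives 12.0 kcal/mol for the 2-fluorophenyl member and 10.4 kcal/mol for the cyclopentyl member; the cyclopentyl member's is the lower by 1.6 kcal/mol.

The 2-fluorophenyl member's barrier stands at 11.7 kcal/mol and the cyclopentyl member's at 9.2 kcal/mol in free energy, a gap of 2.5 kcal/mol with the cyclopentyl member as the lower.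

The change from electronic energy to free energy moves the 2-fluorophenyl member's barrier by -0.3 kcal/mol and the cyclopentyl member's by -1.2 kcal/mol; with its sign, as the cyclopentyl member's barrier less the 2-fluorophenyl member's, the gap reads -1.6 kcal/mol and then -2.5 kcal/mol: a move of 0.9 kcal/mol.

Taking the counted pairs of the class together, 141 pairs of 99 reactions, a barrier's move has a median size of 0.3 kcal/mol, a gap's move one of 0.3 kcal/mol, and eight of ten gaps move by no more than 0.5 kcal/mol; where the gap is called in electronic energy, in 72 pairs, the order holds in free energy in 69, turns in none and is too close to call in 3; the count takes in this pair too.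

With a further pair of the class in view, take the gap in electronic energy as the estimate of the gap in free energy, usually to within 0.5 kcal/mol; a barrier by itself moves by 0.3 kcal/mol in the median, no further than a gap (0.3 kcal/mol); these numbers leave aside how near the harmonic treatment comes to the truth.

The gap of this pair moves by 0.9 kcal/mol, which lies beyond the 0.5 kcal/mol that covers eight cases of ten; the pair's order holds: the cyclopentyl member has the lower barrier in electronic energy and in free energy.

How often such an estimate holds was counted on some computed cases of the class; for further cases it may hold less often.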